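`C[CH:2]=[O:7].[H]/N=[C:6](\C)[NH2:1]`

Which of N1-C2, C6-O7 and C6-N1 have to be made, and which broken, in `C[CH:2]=[O:7].[H]/N=[C:6](\C)[NH2:1]>>[H]/N=[C:6](\C)[O:7][C@@H:2](C)[NH2:1]`? A class means here the same pattern of bonds that form, break or change their order, between the same elements; its members are steps of two public data sets, computed anew.

What are the two molecules? The one on the left is acetaldehyde. Its C2 carries a methyl group and a hydrogen and stands in a double bond to O7, and O7 carries nothing else. The other is acetamidine. Its C6 carries a methyl group, a double bond to an imine nitrogen with one hydrogen, and a single bond to N1, an amino nitrogen with two hydrogens. Both molecules are neutral.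

What happens between the labelled atoms? N1-C2 forms, a new bond from the amino nitrogen to the carbonyl carbon. C6-O7 forms, a new bond from the oxygen to the amidine carbon. C6-N1 breaks. C2-O7 drops to a single bond.

How do the reacting atoms lie at the saddle point? N1, C2, O7 and C6 form a ring of four atoms, in that sequence, with C6 closing back on N1.

What stays where it was? Each methyl group stays on its carbon, and the imine nitrogen stays on C6 with its hydrogen. C2 keeps its hydrogen and N1 keeps its two. No hydrogen changes its atom.

What is new in the product? O7 now bridges C2 and C6, and C6 bears O7 where N1 stood. C2 now bears four different groups, the amino group among them, and the product is drawn with one configuration at that centre.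

Barriers from the separated molecules, in electronic energy, in the gas phase, on geometries optimised at B3LYP-D3(BJ)/def2-SVP. 46.0 kcal/mol at B3LYP/def2-SVP, 41.3 kcal/mol at B3LYP-D3(BJ)/def2-SVP: this step's barrier moves by -4.7 kcal/mol between the two. Of its class 121 steps are computed alike: for them that move has a median of -5.4 kcal/mol, and eight of ten lie between -7.3 kcal/mol and -4.1 kcal/mol: this step lies inside that span. A next step of this class computed alike: its barrier at B3LYP/def2-SVP plus the class's median, give or take 1.9 kcal/mol, is what to expect at B3LYP-D3(BJ)/def2-SVP: it held in eight of ten or more of these steps. For this step too the sum came within the allowance: 40.6 kcal/mol, 0.7 kcal/mol from its barrier at B3LYP-D3(BJ)/def2-SVP; without the median added the miss is 4.7 kcal/mol; this step is itself among the 121 steps counted.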